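`Cl/[CH:8]=[CH:3]/[CH:6]=[CH2:5].O=C1OC[CH:9]=[CH:1]1`

Six carbon atoms, C5, C6, C3, C8, C1 and C9, make up the ring in which every bond of this step changes, and the saddle point that holds this ring is the exo one. Four of the atoms come from the chlorodiene `[CH2:5]=[CH:6]/[CH:3]=[CH:8]/Cl`, whose chlorine stands on C8 and whose other terminus, C5, is a methylene end. The remaining two, C9 and C1, are the ring alkene carbons of the unsaturated lactone `O=C1[CH:1]=[CH:9]CO1`, with C1 bonded to the carbonyl carbon. Written with labels, the step is `Cl/[CH:8]=[CH:3]/[CH:6]=[CH2:5].O=C1OC[CH:9]=[CH:1]1>>O=C1OC[C@H:9]2[CH2:5][CH:6]=[CH:3][C@H:8](Cl)[C@@H:1]12`. Two bonds form, C5-C9 and C8-C1. Within the diene, C5-C6 and C3-C8 each drop to a single bond, while C6-C3 rises to a double bond. In the lactone, C9-C1 drops to a single bond. The product `O=C1OC[C@H:9]2[CH2:5][CH:6]=[CH:3][C@H:8](Cl)[C@@H:1]12` carries a new cyclohexene ring joined to the lactone ring along C9-C1, with the chlorine still on C8.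

The saddle point and the minima on both sides of it were optimised at B3LYP-D3(BJ)/def2-SVP. The other two levels considered here enter only as single points on those geometries. Two questions then stand open. By how much does the barrier of this one step differ when another level is named beside it? And what energy does each level assign to the cycloaddition as a whole?

A convention comes before any energy: unless something else is named, an energy here is an electronic energy at B3LYP-D3(BJ)/def2-SVP in the gas phase, and a barrier is counted from the separated molecules. Taking the levels by name, one after another, the differences are stated before the absolute values. Set against B3LYP-D3(BJ)/def2-SVP, M06-2X/6-31G(d)//B3LYP-D3(BJ)/def2-SVP raises the barrier, counted from the separated molecules, by 2.8 kcal/mol, both in electronic energy in the gas phase. Set against B3LYP-D3(BJ)/def2-SVP, PBE0-D3(BJ)/def2-SVP//B3LYP-D3(BJ)/def2-SVP lowers the barrier, counted from the separated molecules, by 1.6 kcal/mol, both in electronic energy in the gas phase.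

As for the barriers themselves, on the geometries optimised at B3LYP-D3(BJ)/def2-SVP, the saddle point's and those of the minima on both sides, the barrier in electronic energy above the separated molecules in the gas phase comes to 14.6 kcal/mol at B3LYP-D3(BJ)/def2-SVP, 17.4 kcal/mol at M06-2X/6-31G(d) and 13.0 kcal/mol at PBE0-D3(BJ)/def2-SVP.

The energy of the whole step is treated in the same order of levels. At the geometry's own level the calculation finds a -43.9 kcal/mol reaction energy in electronic energy between the separate, relaxed molecules of the two sides at B3LYP-D3(BJ)/def2-SVP in the gas phase. The first single-point treatment yields a -48.4 kcal/mol reaction energy in electronic energy between the separate, relaxed molecules of the two sides at M06-2X/6-31G(d)//B3LYP-D3(BJ)/def2-SVP in the gas phase. For the remaining level the result is a -53.2 kcal/mol reaction energy in electronic energy between the separate, relaxed molecules of the two sides at PBE0-D3(BJ)/def2-SVP//B3LYP-D3(BJ)/def2-SVP in the gas phase.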